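`C/[N:7]=[CH:9]/[N-:6][N+:8]#[C:5]C1CCCC1`

Notes to self: C5-N7 is the one bond that has to be made in `C/[N:7]=[CH:9]/[N-:6][N+:8]#[C:5]C1CCCC1>>C[n:7]1[cH:9][n:6][n:8][c:5]1C1CCCC1`, and none has to be broken. The step drawn here, read from left to right, is a ring closure of an N-imidoyl nitrile imine to a 4H-1,2,4-triazole. In the drawing, C5-N8 is a triple bond on the left, C9-N7 a double bond and N6-C9 a single bond, and each ends up inside the ring. N7 carries the methyl group and C5 the cyclopentyl ring. N6 bears the formal minus charge and N8 the formal plus charge. The ring of the product has five atoms.

Open questions. How close are C5 and N7 at the saddle point? How far has the new bond come, and what happens meanwhile to the three drawn neighbours? Does charge shift on the two closing atoms? How high is the barrier, and where does the step end?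

Throughout, bond orders are Wiberg bond orders in the IAO basis and charges are IAO charges, at B3LYP-D3(BJ)/def2-SVP. For the new bond, the calculation places C5-N7 at 2.45 Å at the transition state and C5-N7 at 1.38 Å at the product end of the path. In the optimised structure of the saddle point I read C5-N7 with a bond order of 0.19 at the transition state, and C5-N7 has covered 11% of the way to its product bond order. The neighbours come out as C5-N8 with a bond order of 2.27, C9-N7 with a bond order of 1.70 and N6-C9 with a bond order of 1.24. The saddle point is early, and along the path the bonds change in one stage.

Now the charges on the closing atoms: the calculation has 0.07 e on C5 at the reactant end of the path and -0.37 e on N7. The same two atoms then carry 0.15 e on C5 at the transition state and -0.36 e on N7.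

Now the height. The setting, unless another is named: free energy (low modes after Grimme, 1 atm), ωB97X-D/def2-TZVP//B3LYP-D3(BJ)/def2-SVP, the gas phase, with a barrier measured from the minimum at the reactant end of the path. The climb comes out as a 5.6 kcal/mol barrier above the minimum at the reactant end of the path, in free energy (low modes after Grimme, 1 atm) at ωB97X-D/def2-TZVP//B3LYP-D3(BJ)/def2-SVP in the gas phase. Does a continuum medium move the barrier? The barrier, counted from the reactant at its lowest located minimum, moves by 0.5 kcal/mol on the way from the gas phase into the SMD (solvation model based on density) continuum model of acetonitrile, at B3LYP-D3(BJ)/def2-SVP, in electronic energy: the two values count as about the same. And the end of the step? The path finishes with a -51.1 kcal/mol reaction energy between the minima at the two ends of the path, in free energy (low modes after Grimme, 1 atm) at ωB97X-D/def2-TZVP//B3LYP-D3(BJ)/def2-SVP in the gas phase.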